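`CC[N:1]=[N+:4]=[N-:9].COC(=O)CC[C:5]#[CH:3]>>CC[n:1]1[n:4][n:9][cH:3][c:5]1CCC(=O)OC`

`CC[N:1]=[N+:4]=[N-:9].CCCC[C:5]#[CH:3]>>CCCC[c:5]1[n:1](CC)[n:4][n:9][cH:3]1`

The two reactions drawn here belong to one class: read from left to right, each is a 1,3-dipolar cycloaddition of an azide to an alkyne.

Single change between the two structures: the methylene attached to C5 carries a (methoxycarbonyl)methyl group in the (methoxycarbonyl)methyl member and a propyl group in the propyl member. Everything else is drawn alike. The azide is the same molecule in both, ethyl azide: a chain of N1, N4 and N9, with the ethyl group on N1, a formal plus on N4 and a formal minus on N9. The partner is a terminal alkyne, with C5 and C3 joined by the triple bond, C3 holding the hydrogen and C5 holding the chain. In the (methoxycarbonyl)methyl member that chain ends in a methyl ester; in the propyl member it is an unbranched alkyl chain. Two bonds form in each reaction: N1-C5 and N9-C3. No bond breaks. N1-N4, N4-N9 and C5-C3 stay as ring bonds. The changed group stands on neither C5 nor C3, but on a neighbour of C5: the methylene lies between it and C5. Each product is a five-membered triazole ring with ethyl on N1, the hydrogen still on C3, no substituent on N4 or N9, and the alkyne's chain on C5.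

Both media are asked on one set of geometries, optimised in the gas phase; either member's barrier starts from the separated molecules; all barriers here are electronic energies from one level, B3LYP-D3(BJ)/def2-SVP; which barrier is the lower is said only for gaps over 1.0 kcal/mol.

In the gas phase the calculation gives 12.6 kcal/mol for the (methoxycarbonyl)methyl member and 14.3 kcal/mol for the propyl member: the (methoxycarbonyl)methyl member has the lower one, by 1.7 kcal/mol.

The barriers in a conductor-like polarizable continuum model of acetonitrile are 15.3 kcal/mol for the (methoxycarbonyl)methyl member and 15.8 kcal/mol for the propyl member: the two lie 0.5 kcal/mol apart, too close to call.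

Going from the gas phase to the conductor-like model of acetonitrile, the barrier of the (methoxycarbonyl)methyl member moves by +2.7 kcal/mol, that of the propyl member by +1.5 kcal/mol; with its sign, as the propyl member's barrier less the (methoxycarbonyl)methyl member's, the gap reads +1.7 kcal/mol and then +0.5 kcal/mol: a move of 1.2 kcal/mol.

Over 420 counted pairs, made of 327 reactions of this class, the median size of a barrier's move is 2.0 kcal/mol, that of a gap's move 0.3 kcal/mol; 0.8 kcal/mol or less holds for eight of ten gaps; 226 of the pairs have a gap that is called in the gas phase: in the conductor-like model of acetonitrile the order is kept in 185 of these, turned round in none and too close to call in 41; this pair is one of those counted.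

Where a further pair of the class comes in, take the gap in the gas phase as the estimate of the gap in the conductor-like model of acetonitrile, usually to within 0.8 kcal/mol; a barrier by itself moves by 2.0 kcal/mol in the median, at least twice as far as a gap (0.3 kcal/mol); these numbers are on the change of medium alone, not on how true the continuum model is.

Worked on this pair: a move of 1.2 kcal/mol, beyond the 0.8 kcal/mol that eight of ten keep; the pair's order, called in the gas phase, comes too close to call in the conductor-like model of acetonitrile.

How often such an estimate holds was counted on some computed cases of the class; for further cases it may hold less often.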